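Both paths start from the same two molecules, the diazo ester `COC(=O)[CH:9]=[N+:5]=[N-:7]` and the alkyne `CC(=O)OC[C:6]#[C:2]C`. Each path joins the two ends of the diazo unit, C9 and N7, to the two carbons of the triple bond, and each closes a ring of five atoms: C9, N5, N7 and the two alkyne carbons. Two bonds form in the same step on either path. Along with them, C9-N5 drops to a single bond, and the triple bond C2-C6 becomes the double bond of the ring. As drawn, N5 and N7 are joined by a double bond on both sides of the arrow. C9 carries the ester group and a hydrogen in the starting molecule and keeps both in the product, where it becomes a ring carbon with four different neighbours.

What separates the paths lies in the alkyne. Its two carbons carry different groups: C2 bears the methyl group, and C6 bears the methylene group that links it to the acetate oxygen. The diazo molecule can meet the triple bond in two orientations. Path 1, `COC(=O)[CH:9]=[N+:5]=[N-:7].CC(=O)OC[C:6]#[C:2]C>>COC(=O)[C@H:9]1[N:5]=[N:7][C:6](COC(C)=O)=[C:2]1C`, joins C9 to C2 and N7 to C6. In its product the carbon bearing the methyl group is bonded to C9, and the carbon bearing the methylene group is bonded to N7. Path 2, `COC(=O)[CH:9]=[N+:5]=[N-:7].CC(=O)OC[C:6]#[C:2]C>>COC(=O)[C@H:9]1[N:5]=[N:7][C:2](C)=[C:6]1COC(C)=O`, swaps the partners and joins C9 to C6 and N7 to C2. In that product the carbon bearing the methyl group is bonded to N7, and the carbon bearing the methylene group is bonded to C9. The two products share one ring and one set of substituents, placed differently around it.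

How far apart are the reacting atoms at each transition state? How high is each barrier? How far have the bonds changed on the way, and how do the two products compare in energy?

At each transition state the reacting atoms form a ring of five atoms, and the carbonyl group on C9 is s-trans, its oxygen on the side of its bond to C9 away from the double bond C9-N5. The optimised structures have 2.26 Å for C9-C2 and 2.19 Å for N7-C6 at the transition state of path 1, and 2.27 Å for C9-C6 and 2.22 Å for N7-C2 at the transition state of path 2. All four distances belong to bonds that are absent from the starting molecules.

How high do these two structures stand? For the energies, the level is ωB97M-V/def2-TZVP//B3LYP-D3(BJ)/def2-SVP in the gas phase, the energies are given in electronic energy and a barrier is counted from the separated molecules, unless something else is named. Going from path 1 to path 2 lowers the barrier in electronic energy above the separated molecules at ωB97M-V/def2-TZVP//B3LYP-D3(BJ)/def2-SVP in the gas phase by 2.3 kcal/mol, from 20.1 kcal/mol to 17.8 kcal/mol. On this comparison, path 2 is favoured over path 1, of the paths computed.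

How far have the bonds changed at the two saddle points? For this question, bond orders are Wiberg bond orders in the IAO basis, at B3LYP-D3(BJ)/def2-SVP. The transition state is early in both paths. The two paths are about the same in the mean share of their change in bond order that the two forming bonds have made and the synchronicity, all at the transition state. How do the two forming bonds stand relative to each other? C9-C6 and N7-C2 are about equally far along at the transition state of path 2.

How do the two products compare? The reaction energy in electronic energy between the separate, relaxed molecules of the two sides at ωB97M-V/def2-TZVP//B3LYP-D3(BJ)/def2-SVP in the gas phase on path 1, -50.6 kcal/mol, is higher than that on path 2, -51.9 kcal/mol. A last comparison concerns the method used for the optimised structures, where the barrier in electronic energy above the separated molecules at B3LYP-D3(BJ)/def2-SVP in the gas phase on path 1, 14.7 kcal/mol, is higher than that on path 2, 12.5 kcal/mol.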